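What the forecaster could see is what we have on the board now: the structures, the bonds that change, the level of theory and the medium. What it could not see is any number from the calculation: no energy, no length, no bond order. Here is the step: `CC(C)C[C:9]1=[C:4](Cl)[CH2:5][S:3](=O)(=O)[CH2:2]1>>CC(C)C[C:9]([C:4](Cl)=[CH2:5])=[CH2:2].O=[S:3]=O`. The step drawn here, read from left to right, is a cheletropic loss of sulfur dioxide from a 3-sulfolene to a diene.

Let us read the drawing. The ring has five members, S3, C2, C9, C4 and C5, with two oxygens on S3. C9 and C4 share the ring double bond. C9 carries an isobutyl group and C4 carries a chlorine, so the two sides of the ring differ. On the way to the right-hand side, C5-S3 and C2-S3 break, and S3 leaves as sulfur dioxide. C5-C4 rises to a double bond, C9-C2 rises to a double bond, and C4-C9 drops to a single bond. We end with a chlorinated diene, and C2 and C5 are its two methylene ends.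

The forecaster pictured one cyclic reorganisation of the electrons of the two breaking bonds and the ring double bond. It expected a partly opened ring at the transition state, with both carbon-sulfur bonds well beyond their normal length. It reasoned that the isobutyl group on C9 would support the allyl fragment holding C2. It reasoned that the chlorine on C4 would pull on the fragment holding C5 and give back only weakly through its lone pairs. The forecaster concluded that C2-S3 would be the longer of the two at the transition state. The forecaster argued that the cost of stretching two carbon-sulfur bonds would dominate the barrier until the forming diene paid it back. It assumed that the substituents would perturb that barrier only weakly. It expected both bonds to stand between their reactant values and their broken values, with the diene partly formed. The forecaster judged that this would make the transition state central.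

Now we turn to the calculation, and we take the geometry of the saddle point before any energy. The path runs in one stage. Take the bond from sulfur to C5. Along the path the calculation has a C5-S3 distance of 1.84 Å at the reactant end of the path and then a C5-S3 distance of 2.23 Å at the transition state. The forecast of 2.35 Å for C5-S3 is 0.12 Å longer than the calculated value and counts as a hit. Across the ring, S3 is also tied to C2. The computed path has a C2-S3 distance of 1.84 Å at the reactant end of the path and then a C2-S3 distance of 2.40 Å at the transition state. The forecast of 2.45 Å for C2-S3 is 0.05 Å longer than the calculated value and counts as a hit. Side by side at the saddle point, C5-S3 at the transition state, 2.23 Å, is shorter than C2-S3, 2.40 Å.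

For the next question we change the yardstick: by bond order is meant the Wiberg bond order in the IAO basis, by charge the IAO charge, at B3LYP-D3(BJ)/def2-SVP. How far, then, has each bond come? The breaking pair shows a C5-S3 bond order of 0.39 at the transition state and a C2-S3 bond order of 0.31. The three carbon-carbon bonds of the ring skeleton show a C5-C4 bond order of 1.34, a C9-C2 bond order of 1.39 and a C4-C9 bond order of 1.40. C5-S3 stands at 50% of its change in bond order, and C2-S3 stands at 60% of its change in bond order. On average the two breaking bonds stand at 55% of their change in bond order. The blind forecast that the transition state would be central holds: this is a central transition state.

That leaves the energies, and here we put the convention on the board: barriers are counted from the reactant at its lowest located minimum; unless something else is named they are given in electronic energy, in the gas phase, at ωB97M-V/def2-TZVP//B3LYP-D3(BJ)/def2-SVP. Between the ring on the left and the diene plus sulfur dioxide on the right stands a 19.0 kcal/mol reaction energy in electronic energy between the separate, relaxed molecules of the two sides at ωB97M-V/def2-TZVP//B3LYP-D3(BJ)/def2-SVP in the gas phase. How much does a continuum solvent move the climb? Going from the gas phase to the SMD (solvation model based on density) continuum model of acetonitrile at B3LYP-D3(BJ)/def2-SVP, in electronic energy, moves the barrier, counted from the reactant at its lowest located minimum, by 0.9 kcal/mol, which counts as about the same. Toluene comes next: going from the gas phase to the SMD (solvation model based on density) continuum model of toluene at B3LYP-D3(BJ)/def2-SVP, in electronic energy, moves the barrier, counted from the reactant at its lowest located minimum, by 0.5 kcal/mol, which counts as about the same. For the height of the climb itself, the barrier in electronic energy above the reactant at its lowest located minimum in the gas phase, always with the saddle point and the minima on both sides as optimised at B3LYP-D3(BJ)/def2-SVP, comes to 22.5 kcal/mol at B3LYP-D3(BJ)/def2-SVP, 23.8 kcal/mol at B3LYP/6-31G(d), 26.7 kcal/mol at B3LYP-D3(BJ)/def2-TZVP, 30.0 kcal/mol at M06-2X/6-311+G(d,p) and 35.4 kcal/mol at ωB97M-V/def2-TZVP. The blind forecast of 33.0 kcal/mol for the barrier in electronic energy above the reactant at its lowest located minimum at ωB97M-V/def2-TZVP//B3LYP-D3(BJ)/def2-SVP in the gas phase lies 2.4 kcal/mol under the calculated value.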